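The bonds to look for in `CCC[C@H:3]([CH:6]=[CH2:7])[N+:5](C)(C)[O-:4]>>CCC/[CH:3]=[CH:6]\[CH2:7][O:4][N:5](C)C` are C7-O4, which has to be made, and C3-N5, which has to be broken. The step drawn here, read from left to right, is a [2,3]-Meisenheimer rearrangement of an allylic amine oxide. In the reactant, N5 carries a formal positive charge and is bonded to two methyl groups, to O4 and to C3. O4 is bonded to N5 alone and carries a formal negative charge. C3 is a stereocentre: it bears one hydrogen, a propyl chain, N5 and a vinyl group, whose inner carbon is C6 and whose methylene end is C7. The new bond joins O4 to that methylene end, two bonds away from C3. In the product `CCC/[CH:3]=[CH:6]\[CH2:7][O:4][N:5](C)C`, C6-C3 rises to a double bond and C7-C6 drops to a single bond. O4 now bears C7 and N5, and both O4 and N5 are formally neutral. C3 bears one hydrogen, the propyl chain and C6, and its stereocentre is gone. The new double bond is drawn cis, with the propyl chain and C7 on the same side. Electronic energies in the gas phase, barriers from the reactant at its lowest located minimum; both levels on geometries from B3LYP-D3(BJ)/def2-SVP. From B3LYP/def2-SVP to B3LYP-D3(BJ)/def2-SVP this step's barrier goes from 13.9 kcal/mol to 13.6 kcal/mol: by -0.3 kcal/mol. The median move among 91 steps of its class computed alike is -0.5 kcal/mol; eight of ten of those steps lie between -1.2 kcal/mol and +0.2 kcal/mol: this step lies inside that span. The class's median move is small, -0.5 kcal/mol, so it is the allowance that counts; what carries over to a next step computed alike is the barrier at B3LYP/def2-SVP plus the class's median, with an allowance of 0.7 kcal/mol, as an estimate of the barrier at B3LYP-D3(BJ)/def2-SVP: it held in eight of ten or more of these steps. With nothing added this step's barriers at B3LYP/def2-SVP and at B3LYP-D3(BJ)/def2-SVP lie 0.3 kcal/mol apart; once the median is added the distance is 0.2 kcal/mol (the sum: 13.4 kcal/mol): within the allowance. The 91 steps counted include this step. B3LYP-D3(BJ)/def2-SVP puts this step's barrier too low: on the same geometries ωB97M-V/def2-TZVP gives 24.8 kcal/mol.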